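What is the barrier of the step `C[C:8]1=[CH:5][C@@H:3](OC(F)(F)F)[O:9]1>>C[C:8](/[CH:5]=[CH:3]/OC(F)(F)F)=[O:9]`, and which numbers can stand for that one saddle point?

O9-C3 breaks, and it is the one bond lost outright. No new bond forms between atoms that were apart. O9-C8 rises to a double bond, C5-C3 rises to a double bond, and C8-C5 drops to a single bond. The reactant `C[C:8]1=[CH:5][C@@H:3](OC(F)(F)F)[O:9]1` has a four-membered ring of three carbons and one oxygen, and the product `C[C:8](=[O:9])/[CH:5]=[CH:3]/OC(F)(F)F` has no ring. C3 carries the trifluoromethoxy group at both ends, and C8 carries the methyl group at both ends. C3 is a stereocentre in the reactant and a doubly bonded carbon in the product.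

The step drawn here, read from left to right, is a four-electron ring opening of a 2H-oxete.

Several questions stay open once the bonds are named. How high does the saddle point stand, and above which minimum? How far does the number move when other levels are applied to the same geometries? How far does it move when a continuum solvent comes in?

Every number needs a stated basis: unless something else is named, an energy here is an electronic energy at ωB97M-V/def2-TZVP on geometries from B3LYP-D3(BJ)/def2-SVP in the gas phase, and a barrier is counted from the reactant at its lowest located minimum. Counted that way, the step has a barrier of 20.7 kcal/mol in electronic energy above the reactant at its lowest located minimum at ωB97M-V/def2-TZVP//B3LYP-D3(BJ)/def2-SVP in the gas phase.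

Where else can the count start? The minimum at the reactant end of the path is a starting point of its own, and from it the calculation finds a barrier of 20.7 kcal/mol in electronic energy above the minimum at the reactant end of the path at ωB97M-V/def2-TZVP//B3LYP-D3(BJ)/def2-SVP in the gas phase.

Next comes the level of theory, with the geometries held fixed. The barrier in electronic energy above the reactant at its lowest located minimum in the gas phase, always with the saddle point and the minima on both sides as optimised at B3LYP-D3(BJ)/def2-SVP, comes to 17.9 kcal/mol at B3LYP-D3(BJ)/def2-SVP, 16.0 kcal/mol at B3LYP-D3(BJ)/def2-TZVP, 24.2 kcal/mol at M06-2X/6-31G(d), 22.2 kcal/mol at ωB97X-D/def2-SVP and 20.7 kcal/mol at ωB97M-V/def2-TZVP.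

Each level can be held against the one that made the geometries. With the functional kept, set against B3LYP-D3(BJ)/def2-SVP, B3LYP-D3(BJ)/def2-TZVP//B3LYP-D3(BJ)/def2-SVP lowers the barrier, counted from the reactant at its lowest located minimum, by 1.9 kcal/mol, both in electronic energy in the gas phase. With the functional changed, set against B3LYP-D3(BJ)/def2-SVP, M06-2X/6-31G(d)//B3LYP-D3(BJ)/def2-SVP raises the barrier, counted from the reactant at its lowest located minimum, by 6.3 kcal/mol, both in electronic energy in the gas phase. The remaining comparison runs the same way: set against B3LYP-D3(BJ)/def2-SVP, ωB97X-D/def2-SVP//B3LYP-D3(BJ)/def2-SVP raises the barrier, counted from the reactant at its lowest located minimum, by 4.3 kcal/mol, both in electronic energy in the gas phase.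

The calculation also treats two solvents, each with two continuum models. For the one solvent, going from the gas phase to a conductor-like polarizable continuum model of acetonitrile at B3LYP-D3(BJ)/def2-SVP, in electronic energy, moves the barrier, counted from the reactant at its lowest located minimum, by 0.4 kcal/mol, which counts as about the same, and going from the gas phase to the SMD (solvation model based on density) continuum model of acetonitrile at B3LYP-D3(BJ)/def2-SVP, in electronic energy, moves the barrier, counted from the reactant at its lowest located minimum, by 0.3 kcal/mol, which counts as about the same. For the other, going from the gas phase to a conductor-like polarizable continuum model of toluene at B3LYP-D3(BJ)/def2-SVP, in electronic energy, moves the barrier, counted from the reactant at its lowest located minimum, by 0.2 kcal/mol, which counts as about the same, and going from the gas phase to the SMD (solvation model based on density) continuum model of toluene at B3LYP-D3(BJ)/def2-SVP, in electronic energy, moves the barrier, counted from the reactant at its lowest located minimum, by 0.3 kcal/mol, which counts as about the same.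

Where does the step lead? The step has a -25.4 kcal/mol reaction energy in electronic energy between the minima at the two ends of the path at B3LYP-D3(BJ)/def2-SVP in the gas phase. The path shows a -21.3 kcal/mol reaction energy in electronic energy between the minima at the two ends of the path at ωB97M-V/def2-TZVP//B3LYP-D3(BJ)/def2-SVP in the gas phase.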